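Start with what is drawn. The reactant `O[c:3]1[cH:5]c[n:9][nH:7]1` is a five-membered ring holding two neighbouring nitrogens, N7 and N9. N7 carries a hydrogen and is bonded to C3, the ring carbon that bears the hydroxyl group. Next to C3 sits C5, a ring carbon with one hydrogen, H5. In the product `O[C@@H:3]1[C+:5]=C[N-:9][NH:7]1` that hydrogen has moved to the neighbouring carbon. The C5-H5 bond breaks and the C3-H5 bond forms. C3 then has four single bonds, to the hydroxyl oxygen, the former H5, C5 and N7. C5 is drawn with a positive charge and N9 with a negative one. The whole change is `O[c:3]1[cH:5]c[n:9][nH:7]1>>O[C@@H:3]1[C+:5]=C[N-:9][NH:7]1`.

At the saddle point the reacting atoms C3, H5 and C5 form a ring of three atoms, with the hydrogen bridging the two carbons between which it travels. The saddle point and the minima on both sides of it were optimised at B3LYP-D3(BJ)/def2-SVP, and every other level is a single point on those geometries.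

For a chemist who wants to quote a barrier for this hydrogen shift, the open questions are plain ones. How high is the climb from the reactant? What does each of the other levels give for it? How does the number move when the level is changed?

A convention is needed before any energy appears: unless something else is named, an energy here is an electronic energy at B3LYP-D3(BJ)/def2-SVP in the gas phase, and a barrier is counted from the minimum at the reactant end of the path.

Now the barriers. For the hydrogen shift, on the geometries optimised at B3LYP-D3(BJ)/def2-SVP, the saddle point's and those of the minima on both sides, the barrier in electronic energy above the minimum at the reactant end of the path in the gas phase comes to 83.7 kcal/mol at B3LYP/def2-SVP, 83.5 kcal/mol at M06-2X/def2-TZVP, 80.6 kcal/mol at ωB97M-V/def2-TZVP and 83.6 kcal/mol at B3LYP-D3(BJ)/def2-SVP.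

The products come next, in the same order of levels. With the dispersion term left out, the calculation gives a reaction energy of 82.3 kcal/mol in electronic energy between the minima at the two ends of the path at B3LYP/def2-SVP//B3LYP-D3(BJ)/def2-SVP in the gas phase. With it, the calculation gives a reaction energy of 82.1 kcal/mol in electronic energy between the minima at the two ends of the path at B3LYP-D3(BJ)/def2-SVP in the gas phase. The second functional gives a reaction energy of 82.6 kcal/mol in electronic energy between the minima at the two ends of the path at M06-2X/def2-TZVP//B3LYP-D3(BJ)/def2-SVP in the gas phase. The third gives a reaction energy of 79.6 kcal/mol in electronic energy between the minima at the two ends of the path at ωB97M-V/def2-TZVP//B3LYP-D3(BJ)/def2-SVP in the gas phase.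

What remains is how the barrier moves against the level of the geometries. As for the dispersion term, at B3LYP-D3(BJ)/def2-SVP, in electronic energy, the D3(BJ) dispersion term moves the barrier, counted from the minimum at the reactant end of the path, by 0.1 kcal/mol, which counts as about the same. As for the second functional, going from B3LYP-D3(BJ)/def2-SVP to M06-2X/def2-TZVP//B3LYP-D3(BJ)/def2-SVP, in electronic energy in the gas phase, moves the barrier, counted from the minimum at the reactant end of the path, by 0.1 kcal/mol, which counts as about the same. As for the third, going from B3LYP-D3(BJ)/def2-SVP to ωB97M-V/def2-TZVP//B3LYP-D3(BJ)/def2-SVP, in electronic energy in the gas phase, lowers the barrier, counted from the minimum at the reactant end of the path, by 3.0 kcal/mol.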